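In `CO[C@H:4]1[CH:7]=[C:2](c2cccnc2)[C:6]1=O>>CO/[CH:4]=[CH:7]\[C:2](c1cccnc1)=[C:6]=O`, the bond that has to be broken is C6-C4, and no bond has to be made between atoms that are unbonded in the reactant. The step drawn here, read from left to right, is an electrocyclic ring opening of a cyclobutenone to a vinylketene. The reactant is a four-membered carbocycle of C4, C7, C2 and C6, with a double bond between C2 and C7 and a carbonyl group at C6. C4 is a stereocentre as drawn: it carries a methoxy group and one hydrogen, and it is bonded to C6 and C7. C7 carries one hydrogen. C2 carries a pyridine ring, attached through the ring carbon that stands one atom from the ring nitrogen. Breaking C6-C4 leaves an open chain running C4, C7, C2, C6. C7-C4 rises to a double bond, and C2-C7 drops to a single bond. C6-C2 rises to a double bond, which gives C6 two double bonds, one to C2 and one to its oxygen. The stereocentre at C4 is gone in the product, and the new double bond is drawn with the methoxy group and C2 on the same side. One level serves throughout, B3LYP-D3(BJ)/def2-SVP, and the energies are electronic; the structures are the gas-phase ones throughout, and a solvent model is laid on them in single-point calculations; each barrier stands above the reactant at its lowest located minimum. In the gas phase this step's barrier is 32.2 kcal/mol; in a conductor-like polarizable continuum model of toluene it is 32.4 kcal/mol, and the shift is +0.2 kcal/mol. In the class as counted, 919 steps, the median shift of the barrier is +0.8 kcal/mol; eight of ten lie between +0.3 kcal/mol and +1.1 kcal/mol; this step, itself counted, lies below that span. For a further step that belongs to this class, the barrier in the gas phase plus 0.8 kcal/mol serves as the estimate of the one in the conductor-like model of toluene; the margin on that is 0.5 kcal/mol, the span's greatest distance from the median; the margin takes up the spread of the shift: how near a continuum model comes to a real solvent is another matter; more than half of the median shift is margin here (0.5 kcal/mol of 0.8 kcal/mol): the direction carries to a further step, the size much less so. Carried out on this step, the rule gives 32.2 kcal/mol plus 0.8 kcal/mol, that is 33.0 kcal/mol, beside 32.4 kcal/mol computed in the conductor-like model of toluene; the two lie 0.6 kcal/mol apart, outside the margin; without the 0.8 kcal/mol of the rule the gap is 0.2 kcal/mol, the smaller of the two: here the 0.8 kcal/mol takes the estimate further off.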